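The starting material `[CH2:6]=[CH:10][CH2:11][O:4][c:1]1cc[c:3](C(F)(F)F)[cH:7][cH:2]1` is an aryl allyl ether. Oxygen O4 sits on ring carbon C1 and carries the allyl chain through the methylene C11, which is joined to C10 and then to the terminal methylene C6. The trifluoromethyl group sits on C3, across the ring from C1. Next to C1 is C2, a ring carbon that bears a hydrogen.

In the product `[CH2:11]=[CH:10][CH2:6][C@H:2]1[CH:7]=[C:3](C(F)(F)F)C=C[C:1]1=[O:4]` the allyl chain has moved. C2-C6 forms, and O4-C11 breaks. C1-O4 rises to a double bond, so the oxygen ends up as a ketone. C11-C10 rises to a double bond, and C10-C6 drops to a single bond, so the chain is now attached by its other end. C2 keeps its hydrogen and becomes a stereocentre. The six reacting atoms O4, C1, C2, C6, C10 and C11 form a ring at the transition state, and the calculation finds this ring as a boat.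

How high is the climb to that saddle point? And how does the answer depend on the kind of energy that is quoted?

A convention comes before any value: what follows is electronic energy at ωB97M-V/def2-TZVP on geometries from B3LYP-D3(BJ)/def2-SVP in the gas phase wherever nothing else is named, with each barrier counted from the reactant at its lowest located minimum. On that footing the calculation gives a 45.2 kcal/mol barrier in electronic energy above the reactant at its lowest located minimum at ωB97M-V/def2-TZVP//B3LYP-D3(BJ)/def2-SVP in the gas phase.

Now the corrections, one kind at a time. According to the calculation, going from electronic energy to electronic energy with zero-point energy lowers the barrier by 1.8 kcal/mol. The enthalpy of activation is the heat content of the transition state minus that of the reactant, thermal energy included. With that correction the calculation gives a 43.2 kcal/mol barrier in enthalpy above the reactant at its lowest located minimum at ωB97M-V/def2-TZVP//B3LYP-D3(BJ)/def2-SVP in the gas phase.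

For the free energy, the calculation gives a 44.5 kcal/mol barrier in free energy (harmonic, 1 atm) above the reactant at its lowest located minimum at ωB97M-V/def2-TZVP//B3LYP-D3(BJ)/def2-SVP in the gas phase. Against the starting value, going from electronic energy to free energy (harmonic, 1 atm) moves the barrier by 0.7 kcal/mol, which counts as about the same. With the low modes treated differently, the calculation gives a 44.0 kcal/mol barrier in free energy (low modes after Grimme, 1 atm) above the reactant at its lowest located minimum at ωB97M-V/def2-TZVP//B3LYP-D3(BJ)/def2-SVP in the gas phase. What does the standard state do to a step with one molecule on each side? The calculation gives a 44.5 kcal/mol barrier in free energy (harmonic, 1 M) above the reactant at its lowest located minimum at ωB97M-V/def2-TZVP//B3LYP-D3(BJ)/def2-SVP in the gas phase.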